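Student: When `C=CC(=O)CC(=O)CO` falls apart into `C=CC(=O)CO` and `C=C=O`, how high is the barrier, and what does the transition state look like?

Tutor: Let me begin with somebody who saw only the drawn structures and had to answer your question blind. The forecaster pictured a vinyl group shifting from one carbonyl carbon to the other while a ketene is expelled. The forecaster reasoned that a cyclic transition state of four atoms should be poorly stabilised by orbital overlap, so the barrier would be high. It thought that the vinyl group could spread charge at the migrating carbon, and that this would take something off the barrier. The forecaster expected the bond from the vinyl carbon to its old carbonyl carbon to be strongly stretched at the saddle point. The bond to the new carbonyl carbon was expected to be long there, the longer of the two. The forecaster judged that the transition state would be central.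

Now read the structures yourself. The labelled reaction is `C=[CH:9][C:3](=O)[CH2:4][C:8](=O)CO>>C=[CH:9][C:8](=O)CO.O=[C:3]=[CH2:4]`. In the reactant, C9 is the inner vinyl carbon and is bonded to the carbonyl carbon C3. C3 is bonded to the methylene carbon C4, which in turn is bonded to the second carbonyl carbon C8, the one that bears the hydroxymethyl group. Between reactant and products, C3-C9 breaks, C4-C8 breaks and C8-C9 forms. In the ketene, C4-C3 rises to a double bond. The four labelled atoms make up the ring of the transition state.

What does that ring look like? For the three distances the calculation gives C8-C9 at 1.67 Å and C4-C8 at 1.63 Å and C3-C9 at 2.09 Å at the transition state. Distances alone do not say what share of its change a bond has made, and for that we need bond orders; the charges are IAO charges and the bond orders are of Wiberg's kind, in the IAO basis, at B3LYP-D3(BJ)/def2-SVP on the data set's geometries. On the bond that forms: C8-C9 has made 70% of its change in bond order at the transition state. On the two that break: C3-C9 has made 69% of its change in bond order, and C4-C8 has made 19% of its change in bond order. Setting the methylene bond beside the others: C8-C9 is further along than C4-C8 at the transition state, and at the transition state, C4-C8 is less advanced than C3-C9. For the ring as a whole, on average the three forming and breaking bonds stand at 53% of their change in bond order at the transition state, and the calculation gives a synchronicity of 0.68 at the transition state. The bond that will be the ketene's carbon-carbon double bond shows a bond order of 1.12 for C4-C3 at the transition state. The charges in the ring come out as 0.50 e on C3 and -0.23 e on C9.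

Next come the energies, and a word on conventions belongs here: the level is B3LYP-D3/TZVP in the gas phase and the energies are given in electronic energy, unless something else is named; a barrier is counted from the reactant as the data set optimised it on its own. Bond orders and charges are ours, at B3LYP-D3(BJ)/def2-SVP on the geometries of the RGD1 data set; the energies are that set's own, at B3LYP-D3/TZVP; the set assigned the saddle point to this reaction with a trained classifier, and it reports no path followed from it at a DFT level. For the climb you asked about, the calculation gives a barrier in electronic energy at B3LYP-D3/TZVP in the gas phase (above the reactant as the data set optimised it on its own) that comes to 77.9 kcal/mol. Between the two sides it gives a 27.5 kcal/mol reaction energy in electronic energy at B3LYP-D3/TZVP in the gas phase (between the molecules of the two sides, each as the data set optimised it on its own). For the way back, ketene and enone recombining, it gives a 50.4 kcal/mol reverse barrier in electronic energy at B3LYP-D3/TZVP in the gas phase (above the separate products, each as the data set optimised it on its own).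

Now we can go through the blind answers item by item. On the barrier: the blind forecast of 58.0 kcal/mol for the barrier in electronic energy at B3LYP-D3/TZVP in the gas phase (above the reactant as the data set optimised it on its own) lies 19.9 kcal/mol under the calculated value. On the breaking bond at the vinyl carbon: the blind forecast of 2.05 Å for C3-C9 at the transition state is 0.04 Å shorter than the calculated value and counts as a hit. On the forming bond: the forecast of 2.15 Å for C8-C9 is 0.48 Å longer than the calculated value. On the position of the saddle point: the blind forecast that the transition state would be central holds: the saddle point is central.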